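Start with the ring of atoms in which the bonds change, and read it off the reaction as drawn: `CC(=O)[C:2](C)=[N+:1]=[N-:5].COC(=O)C[C:3]#[CH:9]>>COC(=O)C[C:3]1=[CH:9][N:5]=[N:1][C@:2]1(C)C(C)=O`. The step drawn here, read from left to right, is a 1,3-dipolar cycloaddition of a diazo compound to an alkyne.

Which molecules meet here? On the left you have the diazo compound, with its chain of three atoms C2, N1 and N5. C2 is double-bonded to N1, and N1 is double-bonded to N5; N1 carries the formal positive charge and N5 the formal negative one. C2 also bears a methyl group and an acetyl group. The other molecule is a methyl ester with a terminal triple bond, C3-C9. C9 bears a hydrogen, and C3 bears the methylene group that links it to the ester group.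

And on the right? You have one molecule, with a ring of five members: C2, C3, C9, N5 and N1. What is new? C2-C3 forms, joining the diazo carbon to the substituted alkyne carbon, and N5-C9 forms, joining the terminal nitrogen to the terminal alkyne carbon. What is gone? C2-N1 drops to a single bond. C3-C9, triple on the left, is double on the right. The formal charges on N1 and N5 are absent from the product as drawn, and C2 is a stereocentre there, drawn with one configuration.

For both reaction energies the reactant side's energy is taken off the product side's: a difference between the separate, relaxed molecules of the two sides; throughout this class two molecules become one; the level is B3LYP-D3(BJ)/def2-SVP in the gas phase, for geometries and harmonic frequencies too. A correction of +4.9 kcal/mol leads from this step's reaction energy of -50.5 kcal/mol in electronic energy to -45.6 kcal/mol with zero-point energy. Zero-point energy is what vibrations hold even at absolute zero; where two molecules join, part of their translation and rotation turns into new vibrations, which add to the product side's zero-point energy. Over all 22,029 computed steps in which two molecules become one, whatever their class, none larger than 28 non-hydrogen atoms, the median correction is +4.5 kcal/mol, four in five from +3.4 kcal/mol to +5.6 kcal/mol; without a class to go by, the estimate is the electronic reaction energy plus 4.5 kcal/mol, give or take 1.1 kcal/mol. That count is mostly of cycloadditions, though, and a whole class of any kind can lie outside its margin. Among 479 counted steps of this class the median correction is +4.5 kcal/mol; +3.7 kcal/mol to +5.4 kcal/mol holds four in five; this step lies inside that range. For a further step of the class: add 4.5 kcal/mol to its electronic reaction energy to obtain the one with zero-point energy; margin 0.9 kcal/mol, as far as that range reaches from the median; such a margin covers the correction alone and says nothing of how accurate either reaction energy is. On this step the coarser rule gives -46.0 kcal/mol against -45.6 kcal/mol computed: 0.4 kcal/mol apart, inside the coarser rule's margin of 1.1 kcal/mol. The class's rule yields -50.5 kcal/mol plus 4.5 kcal/mol, that is -46.0 kcal/mol, and leaves 0.4 kcal/mol to the computed -45.6 kcal/mol: inside the class's margin of 0.9 kcal/mol; here the two rules come equally near.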